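Each reactant is a four-membered ring with one nitrogen in it: `CC(C)[C@H:4]1[CH:2]=[N:9][CH2:8]1` for the isopropyl member and `CC(=O)O[C@H:4]1[CH:2]=[N:9][CH2:8]1` for the acetoxy member. The two molecules differ in the group on C4 and in nothing else. That group is bound through carbon in the isopropyl member and through oxygen in the acetoxy member. C4 is itself a reacting atom: C4-C8 breaks, so the ring opens to a chain. C4-C2 rises to a double bond, N9-C8 rises to a double bond, and C2-N9 drops to a single bond.

The forecaster reasoned that the barrier should respond to the electronic character of the group on C4. The forecaster argued that a group able to donate lone-pair density into the stretching bond would stabilise the transition state. The oxygen lone pairs of the acetoxy group were expected to mix with the breaking bond. The forecaster assumed that the neighbouring carbonyl group would draw some of that density away. The isopropyl group should offer only weak donation from its saturated bonds. The forecaster concluded that the acetoxy member would have the lower barrier. The forecaster also guessed a size for that gap, which should stay limited by the weakened oxygen donation.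

Energies now enter, and the level is ωB97M-V/def2-TZVP//B3LYP-D3(BJ)/def2-SVP in the gas phase and the energies are given in electronic energy, unless something else is named; a barrier is counted from the reactant at its lowest located minimum. The blind forecast that the acetoxy member would have the lower barrier holds: the barrier in electronic energy above the reactant at its lowest located minimum at ωB97M-V/def2-TZVP//B3LYP-D3(BJ)/def2-SVP in the gas phase for the acetoxy member, 32.0 kcal/mol, is lower than that for the isopropyl member, 36.2 kcal/mol. The size of the effect comes next: the blind forecast of 4.0 kcal/mol for the gap by which the acetoxy member would lie below the other, both barriers taken in electronic energy above the reactant at its lowest located minimum at ωB97M-V/def2-TZVP//B3LYP-D3(BJ)/def2-SVP in the gas phase, came out 0.2 kcal/mol too small, which counts as a hit. Read from the isopropyl member to the acetoxy member, the barrier in electronic energy above the reactant at its lowest located minimum at ωB97M-V/def2-TZVP//B3LYP-D3(BJ)/def2-SVP in the gas phase of the acetoxy member lies 4.2 kcal/mol below that of the isopropyl member.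

Attention turns now to the two transition states, and bond orders are Wiberg bond orders in the IAO basis, at B3LYP-D3(BJ)/def2-SVP. The varied group sits on one end of C4-C8, the bond to take up here. The share of its change in bond order that C4-C8 has made at the transition state of the isopropyl member, 43%, and that at the transition state of the acetoxy member, 46%, are about the same. As for the place of the saddle point along the path, the transition state is central in both members.

The opened chains stand at the end of the step, each with the varied group on the double bond C4-C2. The reaction energy in electronic energy between the separate, relaxed molecules of the two sides at ωB97M-V/def2-TZVP//B3LYP-D3(BJ)/def2-SVP in the gas phase for the isopropyl member, -4.3 kcal/mol, and that for the acetoxy member, -4.4 kcal/mol, are about the same. Finally, the barrier in electronic energy above the reactant at its lowest located minimum at B3LYP-D3(BJ)/def2-SVP in the gas phase for the isopropyl member, 33.2 kcal/mol, is higher than that for the acetoxy member, 27.9 kcal/mol.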